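My voice here is a solver's, and I begin with somebody else's first thought. The forecaster pictured a methyl group that would shift from nitrogen to the neighbouring carbon of a small ring. I write the step down so that I can see it: `C1O[C@H]1[C@@H]1[NH+:5]([CH3:3])[CH-:8]1>>C1O[C@H]1[C@@H]1[NH:5][C@@H:8]1[CH3:3]`.

I read the reactant myself. `C1O[C@H]1[C@@H]1[NH+:5]([CH3:3])[CH-:8]1` has a three-membered ring. N5 sits in it with a formal positive charge, a hydrogen and the methyl carbon C3. C8 sits next to N5 in the same ring with a formal negative charge. The other ring carbon bears an epoxide ring. I commit to the bookkeeping. C3-N5 breaks. C3-C8 forms. The reacting atoms C3, N5 and C8 make a ring of three at the transition state. In the product `C1O[C@H]1[C@@H]1[NH:5][C@@H:8]1[CH3:3]` the formal charges are gone, and the methyl group stands on C8.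

Now the reasoning of the forecaster, kept short. The forecaster reasoned that opposite charges on adjacent atoms would be cancelled and a carbon-carbon bond would be won, so the step should release much energy. The forecaster thought that the migrating carbon would be weakly bound to both partners at once, and it reasoned that this should cost something. The forecaster argued that the small ring would bring C8 close to C3, which should ease that cost, but the premise is mistaken: in the reactant C3 lies outside the ring, and is near C8 only because both are bonded to N5. The epoxide was expected to be a spectator. From the large driving force the forecaster inferred that the transition state would be early. The breaking bond should then be stretched only a little, and the forming bond should still be long.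

I turn to the geometry. In the reactant the calculation gives C3-N5 at 1.46 Å in the reactant as the data set optimised it. In the product it gives C3-C8 at 1.51 Å in the product as the data set optimised it. At the saddle point the calculation gives 1.81 Å for C3-N5 and 1.98 Å for C3-C8 at the transition state. The calculation also gives a single imaginary frequency of 706i cm-1.

Next question: how far has each bond come? One convention is needed: the bond orders are of Wiberg's kind, in the IAO basis and the charges are IAO charges, at B3LYP-D3(BJ)/def2-SVP on the data set's geometries. The calculation gives C3-N5 with a bond order of 0.57 at the transition state and C3-C8 with a bond order of 0.44. On each bond's share: C3-N5 has made 43% of its change in bond order, and C3-C8 has made 41% of its change in bond order. On the pair: C3-N5 and C3-C8 are about equally far along at the transition state. The mean is next: on average the two forming and breaking bonds stand at 42% of their change in bond order at the transition state.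

I look at the charges too. For the reactant the calculation gives C8 with a charge of -0.49 e in the reactant as the data set optimised it and N5 with a charge of -0.10 e. For the saddle point it gives C8 with a charge of -0.28 e at the transition state and N5 with a charge of -0.36 e.

Now I need energies, and a convention for them: barriers are counted from the reactant as the data set optimised it; unless something else is named they are given in enthalpy, in the gas phase, at ωB97X-D3/def2-TZVP. The data set of Grambow, Pattanaik and Green reports no path followed down from this saddle point; it checked that the motion of the imaginary mode fits the bonds that change; the energies at ωB97X-D3/def2-TZVP are the set's, and the bond orders, the charges and any energy named at B3LYP-D3(BJ)/def2-SVP are ours, on the set's geometries. The data set lists this step in the opposite direction: the side told here as the reactant is the one that it lists as the product, and the barrier told here is counted from the data set's own energies of the saddle point and of that side.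

How high is the climb? The calculation gives a 56.8 kcal/mol barrier in enthalpy at ωB97X-D3/def2-TZVP in the gas phase (above the reactant as the data set optimised it). What does the step release? The calculation gives a reaction energy in enthalpy at ωB97X-D3/def2-TZVP in the gas phase (between the two sides as the data set optimised them) that comes to -57.8 kcal/mol. For the way back the calculation gives a 114.6 kcal/mol reverse barrier in enthalpy at ωB97X-D3/def2-TZVP in the gas phase (above the product as the data set optimised it).

I go through the verdicts one by one. On the breaking bond: the blind forecast of 1.95 Å for C3-N5 at the transition state came out 0.14 Å too long, which counts as a hit. On the forming bond: the forecast of 2.20 Å for C3-C8 came out 0.22 Å too long. On the place of the saddle point: the blind forecast that the transition state would be early does not hold: the saddle point is central. On the barrier: the blind forecast of 26.0 kcal/mol for the barrier in enthalpy at ωB97X-D3/def2-TZVP in the gas phase (above the reactant as the data set optimised it) came out 30.8 kcal/mol too low.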